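`COC(OC)[C@@:4]1(C)[CH2:2][C:9](=O)[O:3]1`

A methyl group and a dimethoxymethyl group sit on the same ring carbon, C4, of the reactant in `COC(OC)[C@@:4]1(C)[CH2:2][C:9](=O)[O:3]1>>COC(OC)[C:4](C)=[O:3].O=[C:9]=[CH2:2]`. As drawn, from left to right, this step is a [2+2] cycloreversion of a beta-lactone to a ketene and a carbonyl compound. The reactant `COC(OC)[C@@:4]1(C)[CH2:2][C:9](=O)[O:3]1` is built on a four-membered ring of C4, C2, C9 and O3. C4 is a stereocentre: beyond its two ring bonds, to C2 and O3, it carries the methyl group and the dimethoxymethyl group. The central carbon of that group, attached directly to C4, holds two methoxy groups and one hydrogen. C2 is a methylene carbon with two hydrogens, joined to C4 and C9. C9 is the carbonyl carbon of the lactone: it holds an exocyclic oxygen by a double bond and is single-bonded to C2 and to the ring oxygen O3. O3 links this carbonyl carbon to C4.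

Two ring bonds break, C2-C4 and O3-C9. These two bonds share no atom, so the ring opens into two fragments of two ring atoms each, C2 with C9 and C4 with O3. C2-C9 rises to a double bond, and C4-O3 rises to a double bond. One product, `[CH2:2]=[C:9]=O`, is the ketene: C9 now bears double bonds to C2 and to its oxygen, and C2 is a terminal methylene carbon. The other, `COC(OC)[C:4](C)=[O:3]`, is a ketone: C4 now bears a double bond to O3 and has ceased to be a stereocentre, while its methyl and dimethoxymethyl groups remain attached.

On geometries from B3LYP-D3(BJ)/def2-SVP throughout: electronic energies in the gas phase, with barriers from the reactant at its lowest located minimum. Between M06-2X/def2-TZVP and ωB97M-V/def2-TZVP this step's barrier moves by +0.2 kcal/mol: from 57.5 kcal/mol to 57.7 kcal/mol. That move has a median of +0.7 kcal/mol in its class (164 steps computed alike) and runs from +0.1 kcal/mol to +1.6 kcal/mol in eight of ten: this step lies inside that span. In eight of ten or more of these steps the class's median, added to the barrier at M06-2X/def2-TZVP, gave the barrier at ωB97M-V/def2-TZVP to within 0.9 kcal/mol: on a next step of the class computed alike allow for that much. For this step the sum is 58.2 kcal/mol and the barrier at ωB97M-V/def2-TZVP 57.7 kcal/mol: 0.5 kcal/mol apart, within the allowance; taken as it is, the barrier at M06-2X/def2-TZVP misses that at ωB97M-V/def2-TZVP by 0.2 kcal/mol; this step is itself among the 164 steps counted.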